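In `[CH3:3][OH:9].FC(F)C[CH:4]=[O:7]>>[CH2:3]=[O:9].FC(F)C[CH2:4][OH:7]`, two bonds have to form, H3-C4 and H9-O7, and two have to break, H3-C3 and O9-H9. As drawn, from left to right, this step is an uncatalysed transfer of two hydrogens from an alcohol to a carbonyl group.

Which molecule supplies the two hydrogens? It is methanol, `[CH3:3][OH:9]`. Its carbon C3 carries three hydrogens and the oxygen O9. H3 is one of those three hydrogens, and H9 is the hydrogen on O9. The other two hydrogens on C3 take no part in the bond changes.

Which molecule receives them? It is the aldehyde `[O:7]=[CH:4]CC(F)F`. Its carbon C4 carries one hydrogen, a double bond to O7 and a methylene group, and O7 carries no hydrogen. The methylene group links C4 to a difluoromethyl group, and none of the bonds in that part of the chain is among those that change.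

Where does each hydrogen go? H3 passes between two carbons, from C3 to C4. H9 passes between two oxygens, from O9 to O7.

What becomes of the two carbon-oxygen bonds, which neither form nor break? C3-O9 rises to a double bond, and C4-O7 drops to a single bond.

What is new on the product side? C3 bears two hydrogens and a double bond to O9, which makes formaldehyde, `[CH2:3]=[O:9]`. C4 bears the former H3 as a second hydrogen, and O7 bears the former H9 as a hydroxyl hydrogen, which makes the alcohol `OCCC(F)F`.

Both barriers are electronic energies in the gas phase, counted from the separated molecules, on geometries from B3LYP-D3(BJ)/def2-SVP. The barrier of this step: 20.5 kcal/mol at B3LYP-D3(BJ)/def2-SVP; 26.1 kcal/mol at B3LYP-D3(BJ)/def2-TZVP; the move, +5.6 kcal/mol. For that change the class's median is +5.4 kcal/mol over 51 steps computed alike; eight of ten lie between +4.7 kcal/mol and +6.1 kcal/mol; this step lies inside that span. For a next step of this class computed alike: add the class's median to the barrier at B3LYP-D3(BJ)/def2-SVP and allow for 0.7 kcal/mol: in eight of ten or more of these steps the sum lay that near the barrier at B3LYP-D3(BJ)/def2-TZVP. For this step the sum is 25.9 kcal/mol and the barrier at B3LYP-D3(BJ)/def2-TZVP 26.1 kcal/mol: 0.2 kcal/mol apart, within the allowance; without the median added the miss is 5.6 kcal/mol; this step is one of the 51 steps counted.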